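I have one step to work through: `C[C@@H:5]1[C:1](C2OCCO2)=[CH:9][CH2:2][S:4]1(=O)=O>>C/[CH:5]=[C:1](\C1OCCO1)[CH:9]=[CH2:2].O=[S:4]=O`.

Two bonds have to break, C5-S4 and C2-S4. Both run to the same sulfur, S4. No pair of atoms that starts apart ends up bonded, so nothing new joins the skeleton. What has to be made is two double bonds. C5-C1 rises to a double bond. C9-C2 rises to a double bond. And C1-C9 drops to a single bond.

The step drawn here, read from left to right, is a cheletropic loss of sulfur dioxide from a 3-sulfolene to a diene.

Now I read the reactant atom by atom. It holds a five-membered ring. The ring runs from S4 to C5, on to C1, on to C9, on to C2 and back to S4. S4 carries two oxygens, and they stay on it. C5 carries a methyl group and is a stereocentre. C1 carries a second ring, one with two oxygens and three carbons. None of that second ring's bonds is on my list. C9 and C2 carry hydrogens and nothing else outside the ring.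

I take S4 out with its oxygens. A chain of four carbons is left: C5, C1, C9, C2. The double bonds in that chain now sit at C5-C1 and C9-C2. The methyl group stays on C5, and the ring with the two oxygens stays on C1. That accounts for every atom on both sides.

I write down what is open. Where on the path does the transition state lie? How high is it? Do C5-S4 and C2-S4 change together or one after the other? Does the path fall into separate stages?

I fix my terms, then I walk. The level is B3LYP-D3(BJ)/def2-SVP in the gas phase and the energies are given in electronic energy, unless something else is named; a barrier is counted from the minimum at the reactant end of the path. By bond order is meant the Wiberg bond order in the IAO basis, by charge the IAO charge.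

I start near the reactant end and keep my eye on the two bonds to sulfur. At 2% of the stretch of the path in which the bonds change the electronic energy at B3LYP-D3(BJ)/def2-SVP in the gas phase is 4.4 kcal/mol above the minimum at the reactant end of the path, with C5-S4 at 1.91 Å (bond order 0.68), C2-S4 at 1.87 Å (0.71).

Next I go looking for the top of the path. The transition state lies at 42% of the stretch of the path in which the bonds change. Judged by how far the bond changes have come, the transition state is central.

What do the two bonds to sulfur look like at that top? At 42% of the stretch of the path in which the bonds change the electronic energy at B3LYP-D3(BJ)/def2-SVP in the gas phase is 17.9 kcal/mol above the minimum at the reactant end of the path, with C5-S4 at 2.36 Å (bond order 0.31), C2-S4 at 2.29 Å (0.36).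

That settles where the top is, and I move on to its height. The climb comes out as a 17.9 kcal/mol barrier in electronic energy above the minimum at the reactant end of the path at B3LYP-D3(BJ)/def2-SVP in the gas phase, with a 32.7 kcal/mol barrier in electronic energy above the minimum at the reactant end of the path at ωB97M-V/def2-TZVP//B3LYP-D3(BJ)/def2-SVP in the gas phase right beside it.

Now the question of order, which I take bond by bond. At the transition state, C5-S4 and C2-S4 are about equally far along. C5-S4 is half changed at 38% of the stretch of the path in which the bonds change, and C2-S4 is half changed at 41% of that stretch.

One question on my list is still open: the stages. Along the path the bonds change in one stage.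

I go past the top and look at the same two bonds once again. The sulfur and its two oxygens are the thing to watch here, along with the energy that remains. At 75% of the stretch of the path in which the bonds change the electronic energy at B3LYP-D3(BJ)/def2-SVP in the gas phase is 9.8 kcal/mol above the minimum at the reactant end of the path, with C5-S4 at 2.74 Å (bond order 0.08), C2-S4 at 2.82 Å (0.07).

At 75% of that stretch the path is not yet at its end: the energy there lies 10.0 kcal/mol above the minimum at the product end of the path. The calculation has a reaction energy in electronic energy between the minima at the two ends of the path at B3LYP-D3(BJ)/def2-SVP in the gas phase that comes to -0.2 kcal/mol. With the geometries unchanged, a better level, ωB97M-V/def2-TZVP, gives this step a reaction energy of +12.8 kcal/mol. In electronic energy the step is therefore uphill, not downhill.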